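The bonds that have to be made and broken can be read off the drawn reaction: `C[N:3]1[C:6](=[O:5])[C:10](=[O:1])[CH:4]=[C:9]1c1cccc(C#N)c1>>C/[N:3]=[C:9](\c1cccc(C#N)c1)[CH:4]=[C:10]=[O:1].[C-:6]#[O+:5]`. The step drawn here, read from left to right, is a loss of carbon monoxide from a pyrrole-2,3-dione to an imidoylketene. The two bonds that break are N3-C6 and C6-C10, and every other change is a change of bond order. The reactant is a five-membered ring of N3, C6, C10, C4 and C9. N3 carries a methyl group and is bonded to C6 and C9. C6 is a carbonyl carbon bearing O5, and C10, its neighbour in the ring, is a second carbonyl carbon bearing O1, which puts the two carbonyl groups side by side. C4 carries the one hydrogen on the ring and is double-bonded to C9. C9 carries the aryl group, a benzene ring with a cyano group meta to the point of attachment; none of the bonds of that group changes. Breaking N3-C6 and C6-C10 takes C6 and O5 out of the ring as carbon monoxide, drawn with a formal negative charge on C6 and a formal positive charge on O5, and C6-O5 rises to a triple bond. What remains is an open chain. N3-C9 rises to a double bond, which leaves N3 bearing its methyl group and C9. C4-C9 drops to a single bond and C10-C4 rises to a double bond. C10 now has two neighbours, C4 and O1, each joined to it by a double bond. C4 keeps its hydrogen, and C9 keeps its aryl group. Electronic energies in the gas phase, barriers from the reactant at its lowest located minimum; both levels on geometries from B3LYP-D3(BJ)/def2-SVP. The barrier of this step: 44.7 kcal/mol at B3LYP-D3(BJ)/def2-SVP; 40.0 kcal/mol at B3LYP-D3(BJ)/def2-TZVP; the move, -4.7 kcal/mol. For that change the class's median is -4.9 kcal/mol over 84 steps computed alike; eight of ten lie between -5.8 kcal/mol and -4.6 kcal/mol; this step lies inside that span. What to allow for on a next step of this class computed alike: 0.9 kcal/mol around the barrier at B3LYP-D3(BJ)/def2-SVP with the class's median added, as in eight of ten or more of these steps. For this step too the sum came within the allowance: 39.8 kcal/mol, 0.2 kcal/mol from its barrier at B3LYP-D3(BJ)/def2-TZVP.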